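Which bonds have to be made and which broken, atom by atom, in `COC(=O)[N-:4]/[N+:7](C)=[N:6]/C.CS[C:1]#[CH:3]>>COC(=O)[N:4]1[N:7](C)[N:6](C)[CH:3]=[C:1]1SC`?

As drawn, from left to right, this step is a 1,3-dipolar cycloaddition of an azimine to an alkyne.

N6-C3 and N4-C1 are the two new bonds on the product side, and no bond breaks. N6-N7, a double bond in the azimine, drops to a single bond. C3-C1, a triple bond in the alkyne, is a double bond in the product.

What are the two molecules on the left? The azimine is a chain of three nitrogens. N4 at one end carries a formal negative charge and a methoxycarbonyl group, N7 in the middle carries a formal positive charge and a methyl group, and N6 at the other end carries a methyl group. In the alkyne, C1 bears a methylthio group and C3 is the terminal carbon with its hydrogen.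

What is the molecule on the right? It is one uncharged molecule with a ring of five atoms, three nitrogens in a row and two carbons. N4, N6 and N7 each carry three single bonds, and the formal charges of N4 and N7 are gone.

By reaction energy is meant the difference between the separate, relaxed molecules of the two sides; the two levels differ in how the energy is computed, not in the structures: the geometries are those of B3LYP-D3(BJ)/def2-SVP; electronic energies in the gas phase are used throughout.

At B3LYP-D3(BJ)/def2-SVP this step's reaction energy is -64.8 kcal/mol; at B3LYP-D3(BJ)/def2-TZVP it is -54.2 kcal/mol; the shift is +10.6 kcal/mol.

Among the 413 steps counted for this class, the median shift is +9.5 kcal/mol, with eight of ten between +7.8 kcal/mol and +11.4 kcal/mol; this step, one of those counted, lies inside that span.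

On a further step of the class, the reaction energy at B3LYP-D3(BJ)/def2-TZVP is estimated as the one at B3LYP-D3(BJ)/def2-SVP plus 9.5 kcal/mol, give or take 1.9 kcal/mol, that span's farthest reach from its median; such a margin covers the move from one level to the other and says nothing of the error left at the second.

This step by the rule: -64.8 kcal/mol plus 9.5 kcal/mol comes to -55.3 kcal/mol, against -54.2 kcal/mol at B3LYP-D3(BJ)/def2-TZVP; the two values lie 1.1 kcal/mol apart, inside the margin.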